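Notes to self on one cycloaddition, starting from what the drawings show. The first molecule is `CC(=O)[C:4]#[N+:3][O-:7]`. Its C4 carries an acetyl group on one side and is triply bonded to N3 on the other; N3 has a formal positive charge and O7, at the end of the chain, a formal negative one. The second molecule is `N#CC[CH:5]=[CH2:9]`. Here C9 is the unsubstituted methylene end of the alkene, and C5 bears a methylene group that in turn holds the cyano group.

The product is `CC(=O)[C:4]1=[N:3][O:7][CH2:9][C@H:5]1CC#N`. Reading it against the two starting molecules: C4-C5 forms and O7-C9 forms, so the substituted alkene carbon ends up next to the acetyl-bearing carbon, and the oxygen is joined to the methylene end. C4-N3 drops to a double bond, and C5-C9 drops to a single bond. C5 becomes a stereocentre. At the saddle point the reacting atoms form a ring of five atoms: C4, N3, O7, C9 and C5.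

The saddle point and the minima on both sides were optimised at B3LYP-D3(BJ)/def2-SVP in the gas phase; every other level here is a single point on those geometries. Questions to keep open while reading the numbers: how high is the barrier at the geometry's own level? What does each of the other levels give for it? Which way, and by how much, does each one differ from the geometry's own level?

Convention before any energy: barriers are counted from the separated molecules; unless something else is named they are given in electronic energy, in the gas phase, at B3LYP-D3(BJ)/def2-SVP.

For the barriers, on the geometries optimised at B3LYP-D3(BJ)/def2-SVP, the saddle point's and those of the minima on both sides, the barrier in electronic energy above the separated molecules in the gas phase comes to 5.2 kcal/mol at B3LYP-D3(BJ)/def2-SVP, 12.5 kcal/mol at B3LYP/def2-SVP, 3.5 kcal/mol at B3LYP-D3(BJ)/6-31G(d), 12.8 kcal/mol at M06-2X/def2-TZVP, 5.7 kcal/mol at PBE0-D3(BJ)/def2-SVP and 9.3 kcal/mol at ωB97X-D/def2-SVP.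

Now the reaction energies, with the geometry's own level at the start. The optimised structures lead to a reaction energy in electronic energy between the separate, relaxed molecules of the two sides at B3LYP-D3(BJ)/def2-SVP in the gas phase that comes to -47.5 kcal/mol. Leaving out the dispersion term in the name, I have a reaction energy in electronic energy between the separate, relaxed molecules of the two sides at B3LYP/def2-SVP//B3LYP-D3(BJ)/def2-SVP in the gas phase that comes to -40.5 kcal/mol. With the other basis set comes a reaction energy in electronic energy between the separate, relaxed molecules of the two sides at B3LYP-D3(BJ)/6-31G(d)//B3LYP-D3(BJ)/def2-SVP in the gas phase that comes to -51.3 kcal/mol. Next in my list stands a reaction energy in electronic energy between the separate, relaxed molecules of the two sides at M06-2X/def2-TZVP//B3LYP-D3(BJ)/def2-SVP in the gas phase that comes to -50.3 kcal/mol. After that I note a reaction energy in electronic energy between the separate, relaxed molecules of the two sides at PBE0-D3(BJ)/def2-SVP//B3LYP-D3(BJ)/def2-SVP in the gas phase that comes to -54.1 kcal/mol. The remaining single points yield a reaction energy in electronic energy between the separate, relaxed molecules of the two sides at ωB97X-D/def2-SVP//B3LYP-D3(BJ)/def2-SVP in the gas phase that comes to -53.6 kcal/mol.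

Then the shifts of the barrier, same order of levels. In electronic energy in the gas phase, the change from B3LYP-D3(BJ)/def2-SVP to B3LYP/def2-SVP//B3LYP-D3(BJ)/def2-SVP raises the barrier, counted from the separated molecules, by 7.3 kcal/mol. In electronic energy in the gas phase, the change from B3LYP-D3(BJ)/def2-SVP to B3LYP-D3(BJ)/6-31G(d)//B3LYP-D3(BJ)/def2-SVP lowers the barrier, counted from the separated molecules, by 1.7 kcal/mol. In electronic energy in the gas phase, the change from B3LYP-D3(BJ)/def2-SVP to M06-2X/def2-TZVP//B3LYP-D3(BJ)/def2-SVP raises the barrier, counted from the separated molecules, by 7.6 kcal/mol. In electronic energy in the gas phase, the change from B3LYP-D3(BJ)/def2-SVP to PBE0-D3(BJ)/def2-SVP//B3LYP-D3(BJ)/def2-SVP moves the barrier, counted from the separated molecules, by 0.5 kcal/mol, which counts as about the same. In electronic energy in the gas phase, the change from B3LYP-D3(BJ)/def2-SVP to ωB97X-D/def2-SVP//B3LYP-D3(BJ)/def2-SVP raises the barrier, counted from the separated molecules, by 4.1 kcal/mol.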